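For the reaction `C[C:9]1=[CH:6][C:7](=O)[C@@:4]1(C)C(F)F>>C/[C:9]([CH:6]=[C:7]=O)=[C:4](/C)C(F)F`, which bonds change between the labelled atoms, what does the barrier of this step come to in two kinds of calculation, and what is to be allowed for on a next step of its class? C4 carries a methyl group and a difluoromethyl group, and its other two bonds go to the ring atoms C9 and C7. With four different neighbours, C4 is a stereocentre as drawn. C9, next to it in the ring, carries a methyl group, C6 carries one hydrogen, and C7 carries the carbonyl oxygen. The step drawn here, read from left to right, is an electrocyclic ring opening of a cyclobutenone to a vinylketene.

The reactant `C[C:9]1=[CH:6][C:7](=O)[C@@:4]1(C)C(F)F` has a four-membered ring of carbon atoms, C4, C9, C6 and C7 in that sequence around it. The ring holds one carbon-carbon double bond, C6-C9, and the carbonyl carbon C7 stands between the vinylic C6 and the quaternary C4. Both fluorine atoms sit on the carbon attached to C4, outside the ring.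

Four bonds change, all of them within the ring. C7-C4 breaks, and this is the only bond lost. No new bond joins two atoms that were unbonded in the reactant. C7-C6 rises to a double bond, C9-C4 rises to a double bond, and C6-C9 drops to a single bond. The carbon-oxygen bond is drawn double on both sides.

The product `C/[C:9]([CH:6]=[C:7]=O)=[C:4](/C)C(F)F` is an open chain. C7 now bears the oxygen and C6 through two double bonds, the new ketene unit. C4 is now an alkene carbon and no stereocentre, and the two methyl groups stand trans across the new double bond.

Gas phase, electronic energies, barriers from the reactant at its lowest located minimum; the geometries come from B3LYP-D3(BJ)/def2-SVP. At M06-2X/def2-TZVP this step's barrier is 31.9 kcal/mol, at ωB97M-V/def2-TZVP 32.6 kcal/mol: a move by +0.7 kcal/mol. In its class, 578 steps computed alike, the same change comes to +0.8 kcal/mol in the median and to between +0.4 kcal/mol and +1.2 kcal/mol in eight of ten: this step lies inside that span. For a next step of this class computed alike: add the class's median to the barrier at M06-2X/def2-TZVP and allow for 0.4 kcal/mol: so near the sum came to the barrier at ωB97M-V/def2-TZVP in eight of ten or more of these steps. This step's own sum, 32.7 kcal/mol, misses its barrier at ωB97M-V/def2-TZVP by 0.1 kcal/mol: within the allowance.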